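On seeing the two structures, the forecaster thought at once of a dipole adding across a triple bond. Let us follow that thought and then see what comes of it.

You need names before anything else: partner A is `[CH2:2]=[N+:1]([O-:7])CC(=O)OC`, which bears N1, C2 and O7, and partner B is `C[C:5]#[C:6]Br`, which bears C5 and C6. Read the drawing. C2 is a methylene carbon doubly bonded to N1, and N1 carries O7 and the side chain that ends in the ester group. In the other molecule C6 carries the bromine and C5 carries the methyl group. In the product, C2-C6 is a new bond and O7-C5 is a new bond, so a ring of five atoms closes.

What did the forecaster make of the substituents? The forecaster reasoned that the unsubstituted C2 would be open to attack and mistook it for the most active, nucleophilic end of the dipole, though the nucleophilic end of a nitrone like this is the oxygen. It reasoned that the ester group would matter little to the reacting atoms, since a saturated carbon separates it from N1. The forecaster thought that the bromine should make C6 the better electrophilic carbon (probably a mistake, since that is more likely C5), and that the methyl group on C5 would push density toward C6 as well. The forecaster concluded that the carbon-carbon contact should be the tighter of the two at the saddle point, and that the oxygen-carbon contact should still be the longer one. On those premises, the forecaster wrongly expected oxygen to be the weaker nucleophile and, probably also wrongly, C5 the weaker electrophile.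

And the height of the climb? The forecaster judged that additions of this kind would have moderate barriers, and it reasoned that the halogen and the open C2 should keep this one toward the bottom of that range. As for the place of the saddle point, the forecaster expected a central transition state.

Now the calculation, geometry first. How close has C2 come to C6? The optimised saddle point has C2-C6 at 2.21 Å at the transition state. On that distance, the forecast of 2.20 Å for C2-C6 was 0.01 Å too short, which counts as a hit. The other contact in the same structure is O7-C5 at 2.25 Å. The forecast of 2.40 Å for O7-C5 was 0.15 Å too long, which counts as a hit. For scale, you can set these beside the finished ring, which has C2-C6 at 1.51 Å at the product end of the path and O7-C5 at 1.37 Å.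

Next you will want an energy, and that calls for a convention: the level is ωB97M-V/def2-TZVP//B3LYP-D3(BJ)/def2-SVP in the gas phase and the energies are given in electronic energy with zero-point energy, unless something else is named; a barrier is counted from the separated molecules. How high is the climb? The calculation finds a barrier in electronic energy with zero-point energy above the separated molecules at ωB97M-V/def2-TZVP//B3LYP-D3(BJ)/def2-SVP in the gas phase that comes to 10.9 kcal/mol. As to the barrier, the blind forecast of 15.5 kcal/mol for the barrier in electronic energy with zero-point energy above the separated molecules at ωB97M-V/def2-TZVP//B3LYP-D3(BJ)/def2-SVP in the gas phase was 4.6 kcal/mol too high. Beyond the saddle point lies a -56.1 kcal/mol reaction energy in electronic energy with zero-point energy between the separate, relaxed molecules of the two sides at ωB97M-V/def2-TZVP//B3LYP-D3(BJ)/def2-SVP in the gas phase.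

You may also ask what the climb is made of. In the computed breakdown, the 11.9 kcal/mol of electronic energy to distort partner A, the 10.8 kcal/mol of electronic energy to distort partner B and the electronic interaction energy of -18.9 kcal/mol between them add up to the barrier of 3.8 kcal/mol in electronic energy above the separated molecules at B3LYP-D3(BJ)/def2-SVP in the gas phase.

One question remains: how far have the bonds come at the saddle point? Here another convention is needed: the charges are IAO charges and the bond orders are of Wiberg's kind, in the IAO basis, at B3LYP-D3(BJ)/def2-SVP. By that count C2-C6 stands at 31% of its change in bond order at the transition state, and O7-C5 stands at 23% of its change in bond order. Over the pair, the two forming bonds have made 27% of their change in bond order on average. Where on the path does that put the saddle point? The blind forecast that the transition state would be central does not hold: the transition state is early.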